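Which bonds change in the step `C/[N:1]=[CH:5]/[C:2](C1CC1)=[N+:4]=[N-:7]>>C[n:1]1[cH:5][c:2](C2CC2)[n:4][n:7]1`, what stands on each side of it, and where does it lie in its class? As drawn, from left to right, this step is a ring closure of an alpha-diazoimine to a 1,2,3-triazole. One bond has to be made, N1-N7, and no pair of bonded atoms comes apart. N1-C5 and C2-N4 drop to single bonds, and C5-C2 gains double-bond character. The reactant is an open chain. N1 is the imine nitrogen: it carries a methyl group and is double-bonded to C5. C5 carries one hydrogen and is singly bonded to C2, the diazo carbon, which bears a cyclopropyl group. C2 is double-bonded to N4, which has a formal positive charge, and N4 is double-bonded to the terminal N7, which has a formal negative charge. The product is a five-membered ring of N1, C5, C2, N4 and N7, with N7 between N1 and N4, and it has no formal charges. The energies are electronic, in the gas phase; only the level of the energy changes: the geometries are those of B3LYP-D3(BJ)/def2-SVP; reaction energies are differences between the reactant and the product, each at its lowest located minimum. The reaction energy of this step is -27.3 kcal/mol at M06-2X/def2-TZVP, -29.5 kcal/mol at ωB97M-V/def2-TZVP: a shift of -2.2 kcal/mol. Over 92 counted steps of this class, the shift has a median of -2.4 kcal/mol, eight of ten from -2.9 kcal/mol to -1.8 kcal/mol; this step, one of those counted, lies inside that span. As to a further step of the class, take 2.4 kcal/mol off the value at M06-2X/def2-TZVP, and the result estimates its reaction energy at ωB97M-V/def2-TZVP, with a margin of 0.6 kcal/mol, that span's farthest reach from its median; the margin tells how well the one level can stand in for the other in this class, not how accurate either is. For this step the rule yields -27.3 kcal/mol less 2.4 kcal/mol, that is -29.7 kcal/mol; the value computed at ωB97M-V/def2-TZVP is -29.5 kcal/mol, 0.2 kcal/mol away, inside the margin.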